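How high is the barrier of this step, and what margin do I keep for a further step of its kind?

The groups at the reacting atoms can be read straight off the drawing: `[H]/[N:1]=[N:7]/[CH:3](N)[C:5](=O)OO>>N/[CH:3]=[N:7]/[NH:1][C:5](=O)OO`. What changes in this step is this: a carbon-nitrogen bond forms, a carbon-carbon bond breaks, a carbon-nitrogen single bond becomes a double bond and a nitrogen-nitrogen double bond becomes a single bond; the class of this step holds steps that start from one molecule, taken from a public data set and computed anew, that share one pattern of such changes with it. For the class it counts which bonds change and which of them share an atom, nothing else in the molecule; no member has more than 10 non-hydrogen atoms.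

Take the reactant atom by atom. N1 stands at the end of a nitrogen-nitrogen double bond and carries one hydrogen. The other nitrogen, N7, carries no hydrogen, and its remaining bond runs to C3. C3 is a saturated carbon with three further substituents: a hydrogen, an amino group and C5. C5 is a carbonyl carbon, and its remaining single bond goes to the peroxy unit, which ends in a hydroxyl group; the whole group on C3 is a peroxy acid group. The reactant is an open chain, and N1, N7, C3 and C5 lie in a row along it, with N1 and C5 at the two ends of that stretch.

C5 changes its partner: C5-C3 breaks and N1-C5 forms, which hands the peroxy acid group from carbon to nitrogen. In the same step C3-N7 rises to a double bond and N1-N7 drops to a single bond. At the saddle point N1, N7, C3 and C5 make up a ring of four atoms. In the product N1 bears a hydrogen and the new bond to C5, while C3 bears its hydrogen and amino group beside the new double bond to N7.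

In this class one molecule passes through the saddle point; level, geometries and harmonic frequencies: B3LYP-D3(BJ)/def2-SVP; an ideal gas, 298.15 K, 1 atm; barriers count from the minimum at the reactant end of the path. To the electronic barrier are added the changes in zero-point energy and thermal enthalpy and the entropy term, which is minus the temperature times the change in entropy. For this step the calculation gives 46.1 kcal/mol in electronic energy and 45.1 kcal/mol in free energy: its correction is -1.0 kcal/mol. Over 31 counted steps of the class: a median correction of -1.6 kcal/mol, -2.7 kcal/mol to -0.6 kcal/mol for four in five; this step's correction lies inside that range. A margin of 1.1 kcal/mol around the electronic barrier less 1.6 kcal/mol took in at least four in five of these steps: keep it for a further step. What the median correction gives here, 44.5 kcal/mol, misses the computed 45.1 kcal/mol by 0.6 kcal/mol: inside the margin.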